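`N#Cc1cccc([C@:8]2(c3ccccc3)[CH2:1][C:7](=O)[O:4]2)c1`

Bonds to track here: C1-C7 and C8-O4, in `N#Cc1cccc([C@:8]2(c3ccccc3)[CH2:1][C:7](=O)[O:4]2)c1>>N#Cc1cccc([C:8](c2ccccc2)=[CH2:1])c1.O=[C:7]=[O:4]`. As drawn, from left to right, this step is a loss of carbon dioxide from a beta-lactone ([2+2] cycloreversion to an alkene).

Left side, one molecule: a four-membered lactone ring made of three carbons and one oxygen. Its connections: C8 is bonded to the methylene carbon C1, C1 to the carbonyl carbon C7, C7 to the ring oxygen O4, and O4 back to C8. C7 also carries the carbonyl oxygen outside the ring. C1 has two hydrogens. C8 has none; its other two bonds go to aryl rings, a plain phenyl group and a benzene ring with a cyano group meta to C8. With four different substituents, C8 is a stereocentre, drawn with a defined configuration.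

Right side, two molecules. One is an alkene: C8 and C1 are joined by a double bond, C1 is a methylene end, and C8 bears both aryl rings. This molecule has no stereocentre. The other is carbon dioxide, with C7 between two oxygens, one of them O4.

C1-C7 breaks. C8-O4 breaks. Both of these bonds are lost from the ring, and no pair of atoms is newly bonded on the right. C1-C8 rises to a double bond. O4-C7 rises to a double bond. C1 and C8 end up in one product, C7 and O4 in the other.

A reaction energy is the difference between the separate, relaxed molecules of the two sides; one set of geometries, optimised at B3LYP-D3(BJ)/def2-SVP, serves both levels; the energies are electronic, in the gas phase. From B3LYP-D3(BJ)/def2-SVP to ωB97M-V/def2-TZVP this step's reaction energy goes from -12.2 kcal/mol to -10.9 kcal/mol: a shift of +1.3 kcal/mol. In this class, with 172 steps counted, the median shift is +1.2 kcal/mol, with eight of ten between +0.3 kcal/mol and +1.7 kcal/mol; among those counted, this step lies inside that span. For a further step in this class, its reaction energy at B3LYP-D3(BJ)/def2-SVP plus 1.2 kcal/mol stands for the one at ωB97M-V/def2-TZVP; the margin is 0.9 kcal/mol (how far the span above reaches from its median); that margin is on the change of level alone. Applied to this step, the rule turns -12.2 kcal/mol into -11.0 kcal/mol (plus 1.2 kcal/mol); the value computed at ωB97M-V/def2-TZVP is -10.9 kcal/mol, 0.1 kcal/mol away, inside the margin.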